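Start with what the forecaster could see, and what it could not. It had the drawn structures, the list of bonds that change, and the method to be used. It had no number from the calculation. You are in the same position for a moment, so look at the reaction: `C=C[C:4](=O)[CH2:3][CH:5](C)N>>C[C:5](N)=[CH2:3].C=C[CH:4]=O`.

What do the drawings tell you? The reactant `C=C[C:4](=O)[CH2:3][CH:5](C)N` carries a vinyl group and an oxygen on C4, then the methylene carbon C3, then C5 with its methyl group, its amino group and H5. In the products C4-H5 forms, C5-H5 breaks and C3-C4 breaks. C5-C3 rises to a double bond. The molecule falls into two fragments, `[CH2:3]=[C:5](C)N` and `C=C[CH:4]=O`. Only C3 stands between C5 and C4, so the reacting atoms H5, C5, C3 and C4 make a ring of four.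

How did the forecaster go on from there? The forecaster reasoned that a hydrogen shift through four centres is geometrically and electronically unfavourable, so the barrier should be high. It thought that the amino group on C5 would make H5 hydride-like and would support positive character at C5. In the forecaster's view the carbonyl carbon C4 would accept that hydride, and the vinyl group would help to spread charge at C4. These effects were expected to pull the barrier down without removing the penalty of the four-centre arrangement. For the geometry, the forecaster pictured H5 roughly midway between the two carbons and expected it to sit somewhat closer to C4. The forecaster judged that breaking and forming would both be partway along, so the transition state should be central.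

Now the calculation. Where is the hydrogen at the saddle point? The calculation gives C4-H5 at 1.28 Å and C5-H5 at 1.76 Å and C3-C4 at 1.60 Å at the transition state. For scale, the reactant has C5-H5 measuring 1.11 Å at the reactant end of the path and C3-C4 measuring 1.52 Å, while the aldehyde ends with C4-H5 measuring 1.12 Å at the product end of the path.

How far has each bond changed? One convention is needed here: by bond order is meant the Wiberg bond order in the IAO basis, by charge the IAO charge, at B3LYP-D3(BJ)/def2-SVP. On that scale, C4-H5 has covered 66% of the way to its product bond order at the transition state, and C5-H5 has covered 77% of the way to its product bond order. The carbon-carbon bond is a different matter: C3-C4 has covered 14% of the way to its product bond order. As for the sequence, along the path C5-H5 and C4-H5 change together, and along the path C5-H5 changes before C3-C4. The calculation also finds that the path has a single stage. What happens to the charges? At the start the calculation puts 0.04 e on C5 at the reactant end of the path and 0.36 e on C4. The saddle point carries 0.24 e on C5 at the transition state and 0.24 e on C4.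

Now you need an energy, and a second convention comes with it: unless something else is named, an energy here is an electronic energy at ωB97M-V/def2-TZVP on geometries from B3LYP-D3(BJ)/def2-SVP in the gas phase, and a barrier is counted from the minimum at the reactant end of the path. The calculation gives a barrier of 60.2 kcal/mol in electronic energy above the minimum at the reactant end of the path at ωB97M-V/def2-TZVP//B3LYP-D3(BJ)/def2-SVP in the gas phase. For the fragmentation as a whole it gives a reaction energy of 17.6 kcal/mol in electronic energy between the minima at the two ends of the path at ωB97M-V/def2-TZVP//B3LYP-D3(BJ)/def2-SVP in the gas phase.

That leaves the verdicts, item by item. On the barrier: the blind forecast of 62.0 kcal/mol for the barrier in electronic energy above the minimum at the reactant end of the path at ωB97M-V/def2-TZVP//B3LYP-D3(BJ)/def2-SVP in the gas phase came out 1.8 kcal/mol too high, which counts as a hit. On the position of the transition state, where on average the three forming and breaking bonds stand at 52% of their change in bond order at the transition state: the blind forecast that the transition state would be central holds: the transition state is central. On the forming bond: the blind forecast of 1.35 Å for C4-H5 at the transition state came out 0.07 Å too long, which counts as a hit. On the breaking bond to hydrogen: the forecast of 1.45 Å for C5-H5 came out 0.31 Å too short.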